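Let us put the step on the board as drawn: `C/[CH:1]=[CH:6]/[CH:3]=[CH2:9].CC(=O)OC[CH:7]=[O:2]>>CC(=O)OC[C@H:7]1[CH2:9][CH:3]=[CH:6][C@H:1](C)[O:2]1`. Two bonds have to be made, C9-C7 and C1-O2. Reading along the chain of four carbons, C9-C3 drops to a single bond, C3-C6 rises to a double bond and C6-C1 drops to a single bond. On the other partner, C7-O2 drops to a single bond. C1 carries the methyl group and C7 carries the acetoxymethyl group. In the product, C7, C9, C3, C6, C1 and O2 make up a six-membered ring, and the double bond of that ring lies between C3 and C6.

As drawn, from left to right, this step is a hetero-Diels-Alder reaction of a diene with a heterodienophile.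

We keep one set of structures on the board. The saddle point and the minima on both sides were optimised at B3LYP-D3(BJ)/def2-SVP in gas phase, and every other level we take up here is a single point on those structures. At the saddle point the reacting atoms form a ring of six atoms, and its shape is exo, with acetoxymethyl as the reference group.

So what do we want to know? How high is the barrier at the level of the optimisation? What does each of the other levels give for this saddle point? And how far does each of them stand from the optimisation's own value?

Unless something else is named, barriers are counted from the separated molecules and given in electronic energy, in the gas phase, at B3LYP-D3(BJ)/def2-SVP. For our saddle point, the calculation arrives at a 16.9 kcal/mol barrier in electronic energy above the separated molecules at B3LYP-D3(BJ)/def2-SVP in the gas phase. Next on the board we write a 25.0 kcal/mol barrier in electronic energy above the separated molecules at B3LYP/def2-SVP//B3LYP-D3(BJ)/def2-SVP in the gas phase. Then comes a 20.5 kcal/mol barrier in electronic energy above the separated molecules at B3LYP-D3(BJ)/def2-TZVP//B3LYP-D3(BJ)/def2-SVP in the gas phase. Another functional on that basis set brings a 17.9 kcal/mol barrier in electronic energy above the separated molecules at PBE0-D3(BJ)/def2-TZVP//B3LYP-D3(BJ)/def2-SVP in the gas phase. The final entry in our column is a 21.4 kcal/mol barrier in electronic energy above the separated molecules at M06-2X/6-311+G(d,p)//B3LYP-D3(BJ)/def2-SVP in the gas phase.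

Now the two ends of the step, the separated reactants and the product, in a column of their own. We begin with a reaction energy that comes to -29.1 kcal/mol in electronic energy between the separate, relaxed molecules of the two sides at B3LYP-D3(BJ)/def2-SVP in the gas phase. Beside it we put a reaction energy that comes to -21.3 kcal/mol in electronic energy between the separate, relaxed molecules of the two sides at B3LYP/def2-SVP//B3LYP-D3(BJ)/def2-SVP in the gas phase. The next line holds a reaction energy that comes to -21.3 kcal/mol in electronic energy between the separate, relaxed molecules of the two sides at B3LYP-D3(BJ)/def2-TZVP//B3LYP-D3(BJ)/def2-SVP in the gas phase. Under that we note a reaction energy that comes to -31.0 kcal/mol in electronic energy between the separate, relaxed molecules of the two sides at PBE0-D3(BJ)/def2-TZVP//B3LYP-D3(BJ)/def2-SVP in the gas phase. Closing the column, we have a reaction energy that comes to -30.1 kcal/mol in electronic energy between the separate, relaxed molecules of the two sides at M06-2X/6-311+G(d,p)//B3LYP-D3(BJ)/def2-SVP in the gas phase.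

Back to the barrier, and to the third of our questions, taking the levels in the order we just used. We start with the dispersion term: at B3LYP-D3(BJ)/def2-SVP, in electronic energy, the D3(BJ) dispersion term lowers the barrier, counted from the separated molecules, by 8.1 kcal/mol. On to the basis set: in electronic energy in the gas phase, the change from B3LYP-D3(BJ)/def2-SVP to B3LYP-D3(BJ)/def2-TZVP//B3LYP-D3(BJ)/def2-SVP raises the barrier, counted from the separated molecules, by 3.6 kcal/mol. Now the line for the other functional on that basis set: in electronic energy in the gas phase, the change from B3LYP-D3(BJ)/def2-SVP to PBE0-D3(BJ)/def2-TZVP//B3LYP-D3(BJ)/def2-SVP moves the barrier, counted from the separated molecules, by 1.0 kcal/mol: the two values count as about the same. We finish the board with the remaining level: in electronic energy in the gas phase, the change from B3LYP-D3(BJ)/def2-SVP to M06-2X/6-311+G(d,p)//B3LYP-D3(BJ)/def2-SVP raises the barrier, counted from the separated molecules, by 4.5 kcal/mol.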